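The bonds to be made and broken join labelled atoms in `[H]/N=C/[N:3](N)[CH2:2][C:5](N)=O>>[H]/N=C/[N@+:3](N)([C:5](N)=O)[CH2-:2]`. N3-C5 forms. C2-C5 breaks. The class of this step gathers steps that start from one molecule, drawn from two public data sets and recomputed alike, in each of which, as here, a carbon-nitrogen bond forms and a carbon-carbon bond breaks. In the steps of one class the same bonds change and the same ones share an atom; the members have at most 10 non-hydrogen atoms.

The reactant is an open chain of eight non-hydrogen atoms: three carbons, four nitrogens and one oxygen. N3 is a neutral nitrogen with three neighbours: an amino group, the methylene carbon C2, and an imine carbon that bears one hydrogen and a double bond to a nitrogen with one hydrogen of its own. C2 carries two hydrogens and links N3 to C5. C5 is the carbonyl carbon of a primary amide, with a double bond to oxygen and an amino group as its other neighbours. The reacting atoms stand in a row, N3, C2 and C5, and the change is a shift across the middle atom: C5 leaves C2 and binds to N3. In the product, the amide group stands on N3, which now has four neighbours, a formal positive charge and a drawn stereocentre. C2 now bears a formal negative charge, with its two hydrogens and N3 as its sole neighbours.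

Electronic energies in the gas phase, barriers from the minimum at the reactant end of the path; both levels on geometries from B3LYP-D3(BJ)/def2-SVP. This step's barrier reads 82.0 kcal/mol at B3LYP-D3(BJ)/def2-SVP and 79.3 kcal/mol at ωB97M-V/def2-TZVP, a move by -2.7 kcal/mol. Its class, 297 steps computed alike, has a median of -1.9 kcal/mol for that change, with eight of ten from -5.2 kcal/mol to +5.7 kcal/mol: this step lies inside that span. The class's median move, -1.9 kcal/mol, is smaller than the allowance, so it is the allowance that counts; for a next step computed alike expect the barrier at ωB97M-V/def2-TZVP within 7.6 kcal/mol of its barrier at B3LYP-D3(BJ)/def2-SVP plus the class's median: the sum lay that near in eight of ten or more of the steps counted. Left as it stands, this step's 82.0 kcal/mol at B3LYP-D3(BJ)/def2-SVP lies 2.7 kcal/mol from its barrier at ωB97M-V/def2-TZVP; the class's median added gives a sum of 80.1 kcal/mol, 0.8 kcal/mol away: within the allowance. This step is one of the 297 steps counted.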